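What has to be made and what has to be broken in `Cc1ccc([C:1]#[N+:5][N-:3]/[CH:9]=[N:8]/C)cc1>>Cc1ccc(-[c:1]2[n:8](C)[cH:9][n:3][n:5]2)cc1`? C1-N8 forms, and the drawing asks for no bond to break outright. As drawn, from left to right, this step is a ring closure of an N-imidoyl nitrile imine to a 4H-1,2,4-triazole.

The rest of the change lies in bonds that stay in place. C1-N5 is drawn as a triple bond on the left and as a double bond in the ring. N3-C9 rises to a double bond. C9-N8 drops to a single bond. The open chain carries a formal plus on N5 and a formal minus on N3. C1 bears the para-tolyl group, N8 a methyl group and C9 a hydrogen. The product holds a five-membered ring.

None of this tells us what the saddle point looks like, so the terms need fixing. By bond order is meant the Wiberg bond order in the IAO basis, by charge the IAO charge, at B3LYP-D3(BJ)/def2-SVP. With that settled, how close have the two ring-closing atoms come at the saddle point? How far has each bond travelled by then? Which way does charge move as the two atoms meet?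

The distance needs settling at the outset. The optimised structure has a C1-N8 distance of 2.45 Å at the transition state, set against a C1-N8 distance of 1.38 Å at the product end of the path. The new bond has C1-N8 with a bond order of 0.19 at the transition state, and C1-N8 stands at 12% of its change in bond order. Beside it stand C1-N5 with a bond order of 2.21, N3-C9 with a bond order of 1.21 and C9-N8 with a bond order of 1.72.

On charge, the calculation has 0.09 e on C1 at the reactant end of the path and 0.16 e on C1 at the transition state. At the other end of the new bond, the values are -0.35 e on N8 at the reactant end of the path and -0.34 e on N8 at the transition state.

Where on the path does that place the saddle point? This is an early transition state. Do the bonds move in a single sweep, or with a pause? Along the path the bonds change in one stage.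

Only now does the height of the climb come in. The level is ωB97M-V/def2-TZVP//B3LYP-D3(BJ)/def2-SVP in the gas phase, the energies are given in electronic energy with zero-point energy and a barrier is counted from the reactant at its lowest located minimum, unless something else is named. How high is the climb, and how much does it hang on the method? Keeping the structures of the saddle point and of the minima on both sides as B3LYP-D3(BJ)/def2-SVP gave them, the barrier in electronic energy with zero-point energy above the reactant at its lowest located minimum in the gas phase is 5.7 kcal/mol at B3LYP-D3(BJ)/def2-SVP, 6.9 kcal/mol at M06-2X/def2-TZVP, 5.8 kcal/mol at PBE0-D3(BJ)/def2-SVP, 5.7 kcal/mol at PBE0-D3(BJ)/def2-TZVP and 4.5 kcal/mol at ωB97M-V/def2-TZVP. Does a continuum of acetonitrile move it? At B3LYP-D3(BJ)/def2-SVP, in electronic energy, the SMD (solvation model based on density) continuum model of acetonitrile in place of the gas phase moves the barrier, counted from the reactant at its lowest located minimum, by 0.4 kcal/mol: the two values count as about the same. And where does the step end? The closed ring comes with a -57.5 kcal/mol reaction energy at ωB97M-V/def2-TZVP//B3LYP-D3(BJ)/def2-SVP in the gas phase, in electronic energy with zero-point energy, between the reactant and the product, each at its lowest located minimum.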